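As drawn, the dipole `[CH:2]#[N+:8][NH-:9]` carries nothing but hydrogen on its two ends, the carbon C2 and the nitrogen N9, with N8 between them. Its partner `C[C:1](C)=[CH:3]C#N` is an alkene with two methyl groups on C1 and a cyano group on C3. In the product `C[C:1]1(C)[CH:2]=[N:8][NH:9][C@@H:3]1C#N` these five atoms make up a five-membered ring. C2-C1 forms and N9-C3 forms in the same step, C2-N8 drops from a triple to a double bond, and C1-C3 drops to a single bond.

From the structures alone, the forecaster reasoned that the cyano group would pull electron density from the alkene, so that the filled orbital of the dipole and the empty orbital of the alkene should interact most strongly. It reasoned that the empty orbital should weigh most on C1, so the carbon end of the dipole would bond there in the electronically better sense. The forecaster thought that the two methyl groups on C1 would hamper the approach of C2, and that a threefold substituted alkene should add less readily than a terminal one. An unsubstituted dipole was expected to be very reactive, and the forecaster concluded that the barrier should lie somewhat above that of an unhampered case. For the reaction energy, the forecaster argued that two sigma bonds would replace two pi bonds and that the dipole should lose its charge separation. It thought that the lost conjugation with the cyano group and the compression at C1 would take a little of this back.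

A convention comes before any number: energies are given in electronic energy at ωB97M-V/def2-TZVP//B3LYP-D3(BJ)/def2-SVP in the gas phase, unless something else is named, and a barrier is counted from the separated molecules. For the saddle point, whose reacting atoms form a ring of five atoms, the calculation finds a barrier of 8.9 kcal/mol in electronic energy above the separated molecules at ωB97M-V/def2-TZVP//B3LYP-D3(BJ)/def2-SVP in the gas phase. On the height of the climb, the blind forecast of 15.0 kcal/mol for the barrier in electronic energy above the separated molecules at ωB97M-V/def2-TZVP//B3LYP-D3(BJ)/def2-SVP in the gas phase lies 6.1 kcal/mol over the calculated value. The blind forecast of -48.0 kcal/mol for the reaction energy in electronic energy between the separate, relaxed molecules of the two sides at ωB97M-V/def2-TZVP//B3LYP-D3(BJ)/def2-SVP in the gas phase lies 12.5 kcal/mol over the calculated value.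

The same saddle point can be quoted in further kinds of energy. Going from electronic energy to electronic energy with zero-point energy at B3LYP-D3(BJ)/def2-SVP in the gas phase raises the barrier, counted from the separated molecules, by 1.5 kcal/mol. Next, going from electronic energy to enthalpy at B3LYP-D3(BJ)/def2-SVP in the gas phase moves the barrier, counted from the separated molecules, by 0.7 kcal/mol, which counts as about the same. The free energy is another matter, and here the computed value is a barrier of 22.3 kcal/mol in free energy (harmonic, 1 atm) above the separated molecules at ωB97M-V/def2-TZVP//B3LYP-D3(BJ)/def2-SVP in the gas phase. With the low modes treated separately, the result is a barrier of 22.6 kcal/mol in free energy (low modes after Grimme, 1 atm) above the separated molecules at ωB97M-V/def2-TZVP//B3LYP-D3(BJ)/def2-SVP in the gas phase. The standard state of a free energy is the agreed reference concentration or pressure of each species, commonly one mole per litre for dissolved species rather than one atmosphere of gas. On the molar standard state the saddle point has a barrier of 20.4 kcal/mol in free energy (harmonic, 1 M) above the separated molecules at ωB97M-V/def2-TZVP//B3LYP-D3(BJ)/def2-SVP in the gas phase.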